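Seeing the two structures side by side, the forecaster thought of an acyl shift joined to a ring opening. Let us put the reactant `C[C:2](=O)[C:3]1(C)[C:1](=O)[CH2:5]1` on the board, and next to it the product `C[C:2](=O)[CH2:5][C:3](C)=[C:1]=O`. In the reactant C3, C1 and C5 make up a three-membered ring, with a carbonyl oxygen on C1, and C3 carries a methyl group and the acetyl carbon C2. In the product the ring is gone. Between the two drawings C5-C1 breaks, C2-C3 breaks and C5-C2 forms. The four labelled carbons are the reacting atoms, and at the saddle point they form a ring of four.

How would somebody with only these drawings reason toward the barrier? The forecaster reasoned that an acyl group should migrate more easily than a plain alkyl group, since its carbonyl could interact with both C3 and C5 while bridging them. It reasoned that the methyl-bearing C3 could take up developing charge or radical character, and that the oxygen on C1 would help accept density. The forecaster thought that all of this should make the climb cheaper, but that breaking two carbon-carbon bonds in one motion would still cost energy. From that balance the forecaster concluded on its figure for the barrier.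

For the geometry, the forecaster pictured C2 bridging C3 and C5 about symmetrically. It expected the breaking bond to be stretched and expected the forming bond to be somewhat longer than that. The forecaster judged bond making and bond breaking to be comparable in extent, so it expected a central transition state.

Now we turn to the calculation, geometry before energy. At the saddle point it gives lengths of 1.63 Å for C5-C1 and 1.74 Å for C2-C3 and 1.65 Å for C5-C2 at the transition state. On the two bonds of the migrating carbon: C5-C2 at the transition state, 1.65 Å, is shorter than C2-C3, 1.74 Å. The guess that the forming bond would be the longer one does not hold. To ask how far each bond has changed we need a measure, and by bond order is meant the Wiberg bond order in the IAO basis, by charge the IAO charge, at B3LYP-D3(BJ)/def2-SVP on the data set's geometries. The calculation gives a C2-C3 bond order of 0.59 at the transition state and a C5-C2 bond order of 0.71. On how far each has come: C5-C2 has made 73% of its change in bond order, and C2-C3 has made 41% of its change in bond order. For the ring bond, C5-C1 has made 29% of its change in bond order. Bond making is thus ahead of bond breaking, whereas the forecaster had judged them comparable in extent. Over all three, the three forming and breaking bonds have made 48% of their change in bond order on average. The bond that stays in both drawings, between C3 and C1, shows a C3-C1 bond order of 1.24.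

Next the energies, and a word on convention: energies are given in electronic energy at B3LYP-D3/TZVP in the gas phase, unless something else is named, and a barrier is counted from the reactant as the data set optimised it on its own. Bond orders and charges are ours, at B3LYP-D3(BJ)/def2-SVP on the geometries of the RGD1 data set; the energies are that set's own, at B3LYP-D3/TZVP; the set assigned the saddle point to this reaction with a trained classifier, and it reports no path followed from it at a DFT level. The data set lists this step in the opposite direction: the side told here as the reactant is the one that it lists as the product, and the barrier told here is counted from the data set's own energies of the saddle point and of that side. For the climb the calculation gives a barrier in electronic energy at B3LYP-D3/TZVP in the gas phase (above the reactant as the data set optimised it on its own) that comes to 52.2 kcal/mol. Between the two sides it gives a -18.0 kcal/mol reaction energy in electronic energy at B3LYP-D3/TZVP in the gas phase (between the molecules of the two sides, each as the data set optimised it on its own). For the way back it gives a reverse barrier in electronic energy at B3LYP-D3/TZVP in the gas phase (above the product as the data set optimised it on its own) that comes to 70.2 kcal/mol.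

Now we go through the items one at a time. On the breaking bond of the acetyl carbon: the blind forecast of 2.05 Å for C2-C3 at the transition state was 0.31 Å too long. On the forming bond: the forecast of 2.10 Å for C5-C2 was 0.45 Å too long. On the place of the saddle point: the blind forecast that the transition state would be central holds: this is a central transition state. On the height of the climb: the blind forecast of 38.0 kcal/mol for the barrier in electronic energy at B3LYP-D3/TZVP in the gas phase (above the reactant as the data set optimised it on its own) was 14.2 kcal/mol too low.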